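`Br[C:7]#[N+:3][O-:5].FC(F)(F)/[N:6]=[CH:9]/c1ccccc1>>FC(F)(F)[N:6]1[C:7](Br)=[N:3][O:5][C@H:9]1c1ccccc1`

`Br[C:7]#[N+:3][O-:5].N#CC/[N:6]=[CH:9]/c1ccccc1>>N#CC[N:6]1[C:7](Br)=[N:3][O:5][C@H:9]1c1ccccc1`

The two reactions shown share their class: either one, taken from left to right as drawn, is a 1,3-dipolar cycloaddition of a nitrile oxide to an imine.

The single change between the two structures is the group on N6: a trifluoromethyl group in the trifluoromethyl member, a cyanomethyl group in the cyanomethyl member. On the left-hand side of each reaction stand two separate molecules: the nitrile oxide, with bromine on C7 and the chain C7, N3, O5, and the imine, with its double bond N6-C9 and a phenyl ring on C9. On the right-hand side stands one molecule, with a ring of five atoms running N6, C7, N3, O5, C9. The right-hand side has two bonds that the left-hand side lacks: C7-N6 and O5-C9 form, and they close the ring. No pair of atoms bonded on the left is parted on the right. Gone are the triple bond C7-N3, now a double bond, and the double bond N6-C9, which drops to a single bond. Gone too are the formal charges on N3 and O5. The changed group is bonded directly to N6, an atom whose bonds change: on the left it is attached to the imine nitrogen, on the right to the ring nitrogen, which holds the new bond C7-N6. In the trifluoromethyl member, the carbon bonded to N6 bears three fluorines; in the cyanomethyl member, it is a methylene carbon, which bears the cyano group.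

The level B3LYP-D3(BJ)/def2-SVP and electronic energy are common to the four reaction energies; right-hand side less left-hand side, taken between the separate, relaxed molecules of the two sides: that is either member's reaction energy; two reaction energies within 1.0 kcal/mol of each other are too close to call; otherwise the more negative one is named as the lower; structures are not part of the comparison: reactants and products are the gas-phase ones in both media.

The trifluoromethyl member's reaction energy in the gas phase amounts to -35.9 kcal/mol, the cyanomethyl member's to -41.1 kcal/mol; the difference comes to 5.2 kcal/mol, and the lower value belongs to the cyanomethyl member.

Taken in a conductor-like polarizable continuum model of toluene, the reaction energy is -34.5 kcal/mol in the trifluoromethyl member's case and -41.2 kcal/mol in the cyanomethyl member's: the cyanomethyl member is lower in reaction energy by 6.7 kcal/mol.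

The difference, the cyanomethyl member's reaction energy less the trifluoromethyl member's, is itself a reaction energy: that of a formal exchange, the cyanomethyl member's reaction run forwards and the trifluoromethyl member's run backwards.

As the medium changes, the trifluoromethyl member's reaction energy shifts by +1.4 kcal/mol, the cyanomethyl member's by -0.1 kcal/mol; the difference between the two changes by 1.5 kcal/mol, from -5.2 kcal/mol to -6.7 kcal/mol.

The count for this class covers 81 pairs built from 67 reactions: one reaction energy shifts by 0.4 kcal/mol and a pair's difference by 0.4 kcal/mol (median sizes); in eight pairs out of ten the difference changes by 0.7 kcal/mol at most; ranking is possible in the gas phase for 67 pairs: in the conductor-like model of toluene the ranking comes out the same in 66, opposite in none, too close to call in 1; the pairs counted for the class include this pair.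

In the case of one more pair from this class, take the difference in the conductor-like model of toluene to be its value in the gas phase: within 0.7 kcal/mol of that value eight times out of ten; the lower member stays the lower in 66 of 67 pairs that can be ranked; single reaction energies are shifted no more than differences in this class: 0.4 kcal/mol against 0.4 kcal/mol in the median; the 0.7 kcal/mol reflects how the differences scatter, not how accurate the continuum model is.

Carried over unchanged, this pair's difference would be off by 1.5 kcal/mol, outside the 0.7 kcal/mol allowed; in the gas phase as in the conductor-like model of toluene, the lower reaction energy belongs to the cyanomethyl member.

How often such an estimate holds was counted on some computed cases of the class; for further cases it may hold less often.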